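Which groups sit at the reacting atoms of this step, and which bonds change?

Read the groups off the drawing: `C[CH2:2][C@H:9](C=O)[N+:7](C)(C)[O-:6]>>C/[CH:2]=[CH:9]/C=O.C[N:7](C)[OH:6]`.

As drawn, from left to right, this step is a Cope elimination.

In the reactant, C9 carries a formyl group, one hydrogen, the nitrogen N7 and the carbon C2. N7 bears two methyl groups and O6, with a positive formal charge on N7 and a negative one on O6. C2, the neighbour of C9, carries a methyl group, H2 and a second hydrogen. H2 passes from C2 to O6: the H2-C2 bond breaks and the H2-O6 bond forms. The C9-N7 bond breaks, and C2-C9 rises to a double bond. The products are `C/[CH:2]=[CH:9]/C=O`, an unsaturated aldehyde with its methyl and formyl groups trans across C2-C9, and the hydroxylamine `CN(C)O`.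

Barriers are told in electronic energy, at B3LYP-D3(BJ)/def2-SVP; every barrier is taken from the reactant at its lowest located minimum; a solvent model enters by single points alone, on the geometries optimised in the gas phase.

In a conductor-like polarizable continuum model of acetonitrile this step's barrier is 15.7 kcal/mol; in the SMD (solvation model based on density) continuum model of acetonitrile it is 14.8 kcal/mol, and the shift is -0.9 kcal/mol.

With 64 steps of this class counted, a median shift of -1.2 kcal/mol is found, and a span of -1.6 kcal/mol to -0.8 kcal/mol for eight of ten; this step is one of the counted; it lies within that span.

Should a further step of the class come up, its barrier in the conductor-like model of acetonitrile less 1.2 kcal/mol stands for the one in the SMD model of acetonitrile; the margin that goes with the estimate is 0.4 kcal/mol, the span's greatest distance from the median; what the margin covers is the shift's spread among the counted steps, not a model's error.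

With this step's own numbers the rule reads 15.7 kcal/mol less 1.2 kcal/mol, or 14.5 kcal/mol; the barrier computed in the SMD model of acetonitrile is 14.8 kcal/mol; the two lie 0.3 kcal/mol apart, inside the margin; the barrier in the conductor-like model of acetonitrile, left as it is, lies 0.9 kcal/mol from the value computed in the SMD model of acetonitrile. On the same geometries the more reliable ωB97M-V/def2-TZVP puts this step's gas-phase barrier 13.3 kcal/mol higher than B3LYP-D3(BJ)/def2-SVP does.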